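`CO[C:7](/[CH:9]=[CH:4]/CCC[CH:3]=[CH2:5])=[CH2:1]`

C7 carries a methoxy group and stands between C1, a methylene end, and C9. C4 carries a chain of three methylene groups, and that chain ends at C3, which is double-bonded to the methylene end C5. So C1, C7, C9 and C4 make a run of two double bonds, and C3 and C5 share a third.

As drawn, the step is `CO[C:7](/[CH:9]=[CH:4]/CCC[CH:3]=[CH2:5])=[CH2:1]>>CO[C:7]1=[CH:9][C@H:4]2CCC[C@@H:3]2[CH2:5][CH2:1]1`.

The step drawn here, read from left to right, is an intramolecular Diels-Alder reaction.

Two bonds form, C4-C3 and C1-C5. Each of C7-C1, C4-C9 and C3-C5 drops to a single bond, and C9-C7 rises to a double bond. The drawn product has a five-membered ring fused to a six-membered ring, with the methoxy group on the ring double bond.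

The forecaster reasoned that the plain alkene would offer no acceptor to pair with the methoxy group. It concluded that the tether would matter most: C3 should stay close to C4, and C4-C3 should change before C1-C5. It expected a single stage over one saddle, because a strong pairing of that kind would be missing. The plain alkene and the trans ring fusion should push the barrier up, and the methoxy group and the tether should pull it down. The transition state should be central, midway between the two ends of the path.

Now for the path itself. What follows is electronic energy at B3LYP-D3(BJ)/def2-SVP in the gas phase, with each barrier counted from the minimum at the reactant end of the path, wherever nothing else is named. The charges are IAO charges and the bond orders are of Wiberg's kind, in the IAO basis.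

The atoms to watch are C3, C4, C1 and C5: once 3% of the stretch of the path in which the bonds change lies behind, the electronic energy at B3LYP-D3(BJ)/def2-SVP in the gas phase has come to 11.7 kcal/mol above the minimum at the reactant end of the path; C4-C3 measures 2.60 Å (bond order 0.06), C1-C5 measures 2.72 Å (0.06).

Where does the transition state lie? The transition state comes at 47% of the stretch of the path in which the bonds change. Judged by its bonds, the blind forecast that the transition state would be central does not hold: early or late is judged here by the bond orders: on average the two forming bonds have come 38% of their way at the transition state (early under 40%, late over 60%), which makes it early; the place on the way, in per cent of the stretch, is a second measure.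

How high is the climb? The calculation gives a barrier that comes to 28.8 kcal/mol above the minimum at the reactant end of the path, in electronic energy at ωB97M-V/def2-TZVP//B3LYP-D3(BJ)/def2-SVP in the gas phase. On the level of the geometry, the climb comes out as a barrier that comes to 23.8 kcal/mol above the minimum at the reactant end of the path, in electronic energy at B3LYP-D3(BJ)/def2-SVP in the gas phase. The blind forecast of 27.0 kcal/mol for the barrier in electronic energy above the minimum at the reactant end of the path at B3LYP-D3(BJ)/def2-SVP in the gas phase lies 3.2 kcal/mol over the calculated value.

Do the two new bonds change in turn or in one go? The blind forecast that C4-C3 would change before C1-C5 along the path does not hold: along the path C1-C5 and C4-C3 change together. Taking each bond on its own, C4-C3 is half changed at 55% of the stretch of the path in which the bonds change, and C1-C5 is half changed at 53% of that stretch.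

The blind forecast that the path would run in one stage holds: the path has a single stage.

For C4-C3 and C1-C5 once more, once 96% of the stretch of the path in which the bonds change lies behind, the electronic energy at B3LYP-D3(BJ)/def2-SVP in the gas phase has come to 13.3 kcal/mol below the minimum at the reactant end of the path; C4-C3 measures 1.68 Å (bond order 0.91), C1-C5 measures 1.71 Å (0.94).

At 96% of that stretch the path is not yet at its end: the energy there lies 18.4 kcal/mol above the minimum at the product end of the path. The step has a -31.7 kcal/mol reaction energy between the minima at the two ends of the path, in electronic energy at B3LYP-D3(BJ)/def2-SVP in the gas phase.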